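`N#CC/[CH:1]=[CH:2]/[CH:3]=[CH:9]\[CH:4]=[CH2:5]`

One bond has to be made: C5-C1 forms. Nothing breaks outright. I start from `N#CC/[CH:1]=[CH:2]/[CH:3]=[CH:9]\[CH:4]=[CH2:5]`, an open chain of three conjugated double bonds with a cyanomethyl group on C1. C5 is the free methylene end. C1 is the other end of the triene. Joining the two ends closes a ring, and I get `N#CC[C@@H:1]1[CH2:5][CH:4]=[CH:9][CH:3]=[CH:2]1`. I count the ring in the drawn product: six carbons.

Now the bookkeeping along the chain. C5-C4 drops to a single bond. C9-C3 drops to a single bond. C2-C1 drops to a single bond. In exchange, C4-C9 rises to a double bond, and C3-C2 rises to a double bond. Three double bonds go in, two come out, plus the new single bond. The cyano group and its methylene carbon stay as they are. I commit to that.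

So there is one saddle point to think about. How high does it lie? And above what? The chain has several minima, and the one where the path begins is a starting point of its own. Which zero do I mean when I say the barrier?

I fix a convention: unless something else is named, an energy here is an electronic energy at ωB97M-V/def2-TZVP on geometries from B3LYP-D3(BJ)/def2-SVP in the gas phase, and a barrier is counted from the reactant at its lowest located minimum. On that footing the ring closure has a 31.3 kcal/mol barrier in electronic energy above the reactant at its lowest located minimum at ωB97M-V/def2-TZVP//B3LYP-D3(BJ)/def2-SVP in the gas phase.

Next I move the zero to where the path itself begins. From there the calculation finds a 23.4 kcal/mol barrier in electronic energy above the minimum at the reactant end of the path at ωB97M-V/def2-TZVP//B3LYP-D3(BJ)/def2-SVP in the gas phase.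

Same saddle point, two numbers already. What do other levels make of the same geometries? I go back to the first zero and set them side by side: with the saddle point and the minima on both sides kept as optimised at B3LYP-D3(BJ)/def2-SVP, the barrier in electronic energy above the reactant at its lowest located minimum in the gas phase comes to 29.0 kcal/mol at B3LYP-D3(BJ)/def2-SVP, 31.7 kcal/mol at M06-2X/def2-TZVP, 30.2 kcal/mol at ωB97X-D/def2-SVP and 31.3 kcal/mol at ωB97M-V/def2-TZVP.

I want the shifts against the geometry's own level as well. Set against B3LYP-D3(BJ)/def2-SVP, ωB97X-D/def2-SVP//B3LYP-D3(BJ)/def2-SVP raises the barrier, counted from the reactant at its lowest located minimum, by 1.2 kcal/mol, both in electronic energy in the gas phase. Set against B3LYP-D3(BJ)/def2-SVP, M06-2X/def2-TZVP//B3LYP-D3(BJ)/def2-SVP raises the barrier, counted from the reactant at its lowest located minimum, by 2.7 kcal/mol, both in electronic energy in the gas phase.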